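A: Here are the drawn structures: `C(c1ccsc1)(/[CH:7]=[CH:2]/CCc1ccccc1)=O.[CH:4]1=[CH:9]C[CH:6]=[CH:5]1.c1(=O)c(c(Nc2ccccc2)c1Nc1ccccc1)=O>>[C@@H:6]12[C@H:7](C(=O)c3cscc3)[C@@H:2](CCc3ccccc3)[C@@H:9]([CH:4]=[CH:5]1)C2.c1(ccccc1)Nc1c(c(c1Nc1ccccc1)=O)=O`.

B: Which atoms matter on the left?

A: In the substrate C7 and C2 are the two alkene carbons. C7 bears the carbonyl group, and C2 bears the chain that ends in a phenyl ring. In the cyclopentadiene C9 and C4 share one double bond, and C5 and C6 share the other.

B: And on the right?

A: Two bonds form, C2-C9 and C7-C6. C7-C2, C9-C4 and C5-C6 each drop to a single bond, and C4-C5 becomes a double bond. The diphenylsquaramide is drawn the same on both sides.

A: This is a Diels-Alder reaction of an unsaturated carbonyl compound with a squaramide beside it.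

B: What could be forecast from that alone?

A: The forecaster had the structures, the bonds that change, the method and what was asked, and no number.

B: What role did it give the squaramide?

A: The forecaster reasoned that its two nitrogen-hydrogen groups should hold the ketone oxygen and draw electron density from the enone.

B: And the two new bonds?

A: The forecaster judged C2 to be the main electrophilic site. C2-C9 should therefore run ahead of C7-C6 at the saddle. That hold on the oxygen should increase this imbalance, since it should stabilise the developing enolate.

B: Does the chain on C2 count for anything?

A: The forecaster expected the chain to keep C2-C9 from becoming very short and to temper the imbalance, but C2-C9 should remain the shorter of the two. The forecaster concluded with a figure for each distance.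

B: And the barrier?

A: The locked cisoid diene should be highly reactive, and the hold on the oxygen should help. The forecaster expected the substituent on C2 and the conjugation of the ketone with the thiophene ring to cost something. The forecaster reasoned that counting from partners gathered in advance should give a barrier above one counted from separated molecules. The forecaster concluded with one figure for the barrier.

B: So what does the calculation give?

A: The energies and geometries were computed with OrbMol v2, a neural network potential. The potential aims to copy ωB97M-V with def2-TZVPD. Energies and geometries both include a correction from a small network taught on similar steps at the potential's target DFT level. The scale is gas-phase electronic energy, from the path's first minimum; in that minimum the molecules form one complex. For this step the calculation arrives at a 16.1 kcal/mol barrier. The blind forecast of 14.0 kcal/mol for the barrier was 2.1 kcal/mol too low. One conformer and arrangement of the partners was followed, and a lower one may exist.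

B: And the energy of the whole step?

A: The step comes with a -22.1 kcal/mol reaction energy between the two end minima, the products staying together as one complex.

B: How do the bonds look at the saddle point?

A: The Wiberg bond orders are those of GFN2-xTB. The alkene of the substrate shows a bond order of 1.41 for C7-C2 at the saddle point. The diene shows a bond order of 1.40 for C9-C4, a bond order of 1.38 for C4-C5 and a bond order of 1.53 for C5-C6. The forming bonds show a bond order of 0.41 for C2-C9 and a bond order of 0.20 for C7-C6.

B: And the distances, one bond at a time?

A: Take the pair C2 and C9, where the optimised structures have C2-C9 at 1.56 Å at the end of the path and a C2-C9 distance of 2.04 Å in the transition structure. The guess of 2.07 Å for C2-C9 turned out 0.03 Å too long.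

B: The other pair?

A: For C7 and C6 the computation shows C7-C6 at 1.58 Å at the path's product end and a C7-C6 distance of 2.45 Å at the transition state. The guess of 2.60 Å for C7-C6 came out 0.15 Å too long. The drawing leaves out a hydrogen bond from a hydrogen on nitrogen of the diphenylsquaramide to a carbonyl oxygen (two bonds from C7), present at all three points. The drawing leaves out a hydrogen bond from another hydrogen on nitrogen of the diphenylsquaramide to a carbonyl oxygen (two bonds from C7), present at all three points. The carbonyl group on the alkene lies away from the diene (exo), and the other approach is not told here.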